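Question: what could be foreseen, from the drawn structures alone, about the double hydrogen transfer `C[C:7](N)=[O:3].[NH2:9][NH2:4]>>C[CH:7](N)[OH:3].[H]/[N:9]=[N:4]\[H]`, and how far from the calculation did each guess land?

The forecaster could see the two reactants, `[NH2:9][NH2:4]` and `C[C:7](N)=[O:3]`, the two products, `C[CH:7](N)[OH:3]` and `[H]/[N:9]=[N:4]\[H]`, and the bonds that change. It could see no energy, no length and no bond order. The drawings show this much. N4-H4 breaks and C7-H4 forms. N9-H9 breaks and O3-H9 forms. N4-N9 rises to a double bond, and C7-O3 drops to a single bond. The reacting atoms H4, N4, N9, H9, O3 and C7 close a ring of six atoms at the transition state. To fix the names, partner A is `[NH2:9][NH2:4]`, which bears H4, N4, H9 and N9, and partner B is `C[C:7](N)=[O:3]`, which bears O3 and C7.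

The forecaster reasoned that C7 should take up a hydrogen reluctantly, since the lone pair of the neighbouring amino group would be shared with the carbonyl group. It also reasoned that both sides of the exchange should cost energy. The forecaster thought that two strong bonds from nitrogen to hydrogen would be given up for a weaker second bond between the nitrogens. The forecaster argued that the amide would give up the sharing of its lone pair on becoming saturated at C7. The products were therefore expected to lie above the reactants, and the transition state was expected to look like them, that is, to be late. On these two grounds the forecaster expected a high barrier. For H9 the forecaster pictured a late geometry, in which N9-H9 should be stretched and O3-H9 should already be fairly short.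

Now the calculation, geometry first. The saddle point shows C7-H4 at 1.31 Å and O3-H9 at 1.14 Å and N4-H4 at 1.33 Å and N9-H9 at 1.33 Å at the transition state. For reference, the path starts with N9-H9 measuring 1.03 Å at the reactant end of the path and ends with O3-H9 measuring 0.98 Å at the product end of the path. A word on terms: by bond order is meant the Wiberg bond order in the IAO basis, by charge the IAO charge, at B3LYP-D3(BJ)/def2-SVP. On the hydrogens being taken up, the bond order of C7-H4 at the transition state, 0.49, and that of O3-H9, 0.50, are about the same. On the hydrogens being given up, the bond order of N4-H4 at the transition state, 0.43, and that of N9-H9, 0.39, are about the same. For the position along the change, on average the four forming and breaking bonds stand at 57% of their change in bond order at the transition state, and the calculation gives a synchronicity of 0.96 at the transition state. As for the course of the path, the path runs in one stage.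

The energies need a convention: unless something else is named, an energy here is an electronic energy at ωB97M-V/def2-TZVP on geometries from B3LYP-D3(BJ)/def2-SVP in the gas phase, and a barrier is counted from the separated molecules. The calculation gives a 60.7 kcal/mol barrier in electronic energy above the separated molecules at ωB97M-V/def2-TZVP//B3LYP-D3(BJ)/def2-SVP in the gas phase. For the balance between the two sides it gives a reaction energy of 32.3 kcal/mol in electronic energy between the separate, relaxed molecules of the two sides at ωB97M-V/def2-TZVP//B3LYP-D3(BJ)/def2-SVP in the gas phase. The cost of reaching the saddle-point shapes can be split between the two molecules: the electronic distortion energy of partner A at B3LYP-D3(BJ)/def2-SVP in the gas phase, 71.5 kcal/mol, is larger than that of partner B, 28.5 kcal/mol. Against this cost stands an electronic interaction energy of -51.0 kcal/mol between the two distorted partners at the transition state at B3LYP-D3(BJ)/def2-SVP in the gas phase.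

The verdicts go guess by guess. On the height of the barrier, the blind forecast of 46.0 kcal/mol for the barrier in electronic energy above the separated molecules at ωB97M-V/def2-TZVP//B3LYP-D3(BJ)/def2-SVP in the gas phase came out 14.7 kcal/mol too low. On the place of the saddle point along the path, the blind forecast that the transition state would be late does not hold: the transition state is central. On the bond that H9 makes, the blind forecast of 1.20 Å for O3-H9 at the transition state came out 0.06 Å too long, which counts as a hit. On the bond that H9 leaves, the forecast of 1.30 Å for N9-H9 came out 0.03 Å too short, which counts as a hit.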